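Take the step as drawn: `[CH3:8][OH:1].CC(C)[N:6]=[CH2:3]>>[CH2:8]=[O:1].CC(C)[NH:6][CH3:3]`. As drawn, from left to right, this step is an uncatalysed transfer of two hydrogens from an alcohol to an imine. What sits at the reacting atoms? On the left, methanol carries H1 on O1, and its carbon C8 holds three hydrogens, of which H8 is the one that moves. Its partner is an imine: C3 is a methylene end, double-bonded to N6, and N6 bears an isopropyl group. And what do you find on the right? You have formaldehyde, with C8 and O1 joined by a double bond, and an amine in which N6 bears the former H1, the isopropyl group and a methyl group, C3. Which bonds are gone? O1-H1 and H8-C8 break. Which are new? H1-N6 and H8-C3 form. What of the bonds between the heavy atoms? C8-O1 rises to a double bond, and C3-N6 drops to a single bond. Both levels are run on one set of geometries, from B3LYP-D3(BJ)/def2-SVP; a reaction energy is the difference between the separate, relaxed molecules of the two sides; all energies are electronic energies in the gas phase. The reaction energy of this step is -3.7 kcal/mol at B3LYP-D3(BJ)/def2-SVP, -2.0 kcal/mol at ωB97M-V/def2-TZVP; the shift is +1.7 kcal/mol. Among the 168 steps counted for this class, the median shift is +1.7 kcal/mol and eight of ten fall between +0.2 kcal/mol and +2.8 kcal/mol; this step is among those counted and lies inside that span. As to a further step of the class, the class's rule gives its reaction energy at ωB97M-V/def2-TZVP as the one at B3LYP-D3(BJ)/def2-SVP plus 1.7 kcal/mol, with a margin of 1.5 kcal/mol (how far the span above reaches from its median); the margin is on the shift between the two levels alone, not on how accurate either level is. On this step -3.7 kcal/mol plus 1.7 kcal/mol gives -2.0 kcal/mol, which is the value computed at ωB97M-V/def2-TZVP to the tenth.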